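`O[C:9]1([OH:5])CC[CH2:4]1.[N:2]#[N:6]`

Notes to self on this ring opening by dinitrogen.

One partner is a four-membered carbon ring, and one of its ring carbons carries two hydroxyl groups. That carbon is C9, and one of its two hydroxyl groups is the O5-H5 group. The ring neighbour of C9 that matters here is C4, a methylene carbon. C4 and C9 are also linked the other way round the ring, through two further methylene carbons. The other partner is dinitrogen, N2 and N6, with no group on either end. As drawn, the step is `O[C:9]1([OH:5])CC[CH2:4]1.[N:2]#[N:6]>>O[C:9](CC[CH2:4]/[N:2]=[N:6]\[H])=[O:5]`.

Reading across the arrow: C4-C9 breaks and O5-H5 breaks, while C4-N2 forms and N6-H5 forms. C9-O5 rises to a double bond, and the second hydroxyl group stays on C9, so C9 is the carbon of a carboxylic acid on the right. N2-N6 is drawn triple on the left and double on the right. H5 crosses from oxygen to nitrogen, and C4 trades its bond to C9 for one to N2. The ring is gone on the right, and an open chain joins C9 to C4. At the transition state the reacting atoms form a ring of six atoms: C4, C9, O5, H5, N6 and N2.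

From these structures the forecaster reasoned that dinitrogen would be a poor partner: neither end would willingly take a proton or a carbon until the molecule was heavily distorted. It expected the new carbonyl at C9 and the opening of the ring to help. The forecaster thought that bending and partly breaking the triple bond would still dominate the barrier, and it guessed a figure for that barrier. For the sequence, the forecaster reasoned that the proton would move first. Once H5 sat partly on N6, the nitrogen pair should become polarised and N2 should turn electrophilic. O5 should build negative charge that would push into the carbonyl. Only then should C4-C9 lengthen decisively, while C4-N2 should close. The transition state should come late and should resemble the opened product. The whole motion should run through a single stage, with no intermediate shelf expected.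

Now the calculation. For everything below, barriers are counted from the complex of the two partners; unless something else is named they are given in electronic energy, in the gas phase, at B3LYP-D3(BJ)/def2-SVP. Also, by bond order is meant the Wiberg bond order in the IAO basis.

Four bonds are worth watching along the path: C4-C9, O5-H5, N6-H5 and C4-N2. On the climb, the things to look at are the ring bond C4-C9 and where H5 stands: at 25% of the stretch of the path in which the bonds change the electronic energy at B3LYP-D3(BJ)/def2-SVP in the gas phase is 45.8 kcal/mol above the complex of the two partners, with N6-H5 at 1.79 Å (bond order 0.09), C4-N2 at 2.43 Å (0.08), O5-H5 at 0.97 Å (0.77), C4-C9 at 2.18 Å (0.65).

Where does the transition state lie? The transition state lies at 55% of the stretch of the path in which the bonds change. The blind forecast that the transition state would be late does not hold: judged by how far the bond changes have come, the transition state is central. The climb to that saddle point comes out as a 63.4 kcal/mol barrier in electronic energy above the complex of the two partners at B3LYP-D3(BJ)/def2-SVP in the gas phase. Beside it stands an 80.9 kcal/mol barrier in electronic energy above the complex of the two partners at ωB97M-V/def2-TZVP//B3LYP-D3(BJ)/def2-SVP in the gas phase. On the height, the blind forecast of 70.0 kcal/mol for the barrier in electronic energy above the complex of the two partners at B3LYP-D3(BJ)/def2-SVP in the gas phase lies 6.6 kcal/mol over the calculated value.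

Next to compare are the ring bond and the two bonds to H5. At the transition state, C4-C9 is further along than O5-H5, and O5-H5 and N6-H5 are about equally far along at the transition state. Bond by bond along the stretch, C4-C9 is half changed at 41% of the stretch of the path in which the bonds change, and O5-H5 is half changed at 55% of that stretch. As to the sequence, the blind forecast that O5-H5 would change before C4-C9 along the path is one that the numbers lean against: they put C4-C9 ahead, though not by enough on every measure for a firm call. The forecast that the path would run in one stage holds: along the path the bonds change in one stage.

Beyond the saddle point, the bonds to look at are the new ones to nitrogen, N6-H5 and C4-N2: at 75% of the stretch of the path in which the bonds change the electronic energy at B3LYP-D3(BJ)/def2-SVP in the gas phase is 55.0 kcal/mol above the complex of the two partners, with N6-H5 at 1.06 Å (bond order 0.75), C4-N2 at 1.97 Å (0.72), O5-H5 at 1.56 Å (0.13), C4-C9 at 2.67 Å (0.05). At 75% of that stretch the path is not yet at its end: the energy there lies 28.9 kcal/mol above the minimum at the product end of the path. The step as a whole comes out with a reaction energy of 26.1 kcal/mol in electronic energy between the minima at the two ends of the path at B3LYP-D3(BJ)/def2-SVP in the gas phase. B3LYP-D3(BJ)/def2-SVP puts this step's reaction energy too low: on the same geometries ωB97M-V/def2-TZVP gives +34.7 kcal/mol.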